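`CC[O:6][C@:1]1(CC(C)(C)C)[N:4]=[N:7]1`

C1 is a ring carbon with no hydrogen on it, and it carries two groups outside the ring: an ethoxy group, attached through O6, and a neopentyl group, attached through its methylene carbon. N4 and N7 carry no substituents and are joined to each other by a double bond. The reactant thus holds one three-membered ring, made of one carbon and two nitrogens. The step is drawn as `CC[O:6][C@:1]1(CC(C)(C)C)[N:4]=[N:7]1>>CC[O:6][C:1]CC(C)(C)C.[N:4]#[N:7]`. The step drawn here, read from left to right, is a loss of dinitrogen from a diazirine to a carbene. Two bonds break, C1-N4 and C1-N7. N4-N7 is drawn double in the ring and triple in the dinitrogen product. C1 keeps O6 and the methylene carbon as its two substituents, and O6-C1 is drawn single on both sides.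

How high is the barrier of this step? Which kind of energy does that number belong to, and from which point is it counted? Where does the step lead?

The setting, unless another is named: electronic energy, ωB97M-V/def2-TZVP//B3LYP-D3(BJ)/def2-SVP, the gas phase, with a barrier measured from the reactant at its lowest located minimum. In this setting, the step faces a barrier that comes to 29.2 kcal/mol in electronic energy above the reactant at its lowest located minimum at ωB97M-V/def2-TZVP//B3LYP-D3(BJ)/def2-SVP in the gas phase. The next term in the sequence is vibrational. Zero-point energy is the vibrational energy that a molecule retains even in its lowest vibrational state. With this term in the count, the step has a barrier that comes to 27.3 kcal/mol in electronic energy with zero-point energy above the reactant at its lowest located minimum at ωB97M-V/def2-TZVP//B3LYP-D3(BJ)/def2-SVP in the gas phase. The same comparison is available at the level of the geometries: the barrier, counted from the reactant at its lowest located minimum, falls by 1.9 kcal/mol when electronic energy with zero-point energy takes the place of electronic energy at B3LYP-D3(BJ)/def2-SVP in the gas phase.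

Enthalpy comes next, and the calculation places before the step a barrier that comes to 27.4 kcal/mol in enthalpy above the reactant at its lowest located minimum at ωB97M-V/def2-TZVP//B3LYP-D3(BJ)/def2-SVP in the gas phase. At the level of the geometries, the barrier, counted from the reactant at its lowest located minimum, falls by 1.8 kcal/mol when enthalpy takes the place of electronic energy at B3LYP-D3(BJ)/def2-SVP in the gas phase. The harmonic treatment of free energy brings a barrier that comes to 28.2 kcal/mol in free energy (harmonic, 1 atm) above the reactant at its lowest located minimum at ωB97M-V/def2-TZVP//B3LYP-D3(BJ)/def2-SVP in the gas phase. Treating the low modes after Grimme brings a barrier that comes to 27.5 kcal/mol in free energy (low modes after Grimme, 1 atm) above the reactant at its lowest located minimum at ωB97M-V/def2-TZVP//B3LYP-D3(BJ)/def2-SVP in the gas phase. For this kind of energy at the level of the geometries, the barrier, counted from the reactant at its lowest located minimum, falls by 1.7 kcal/mol when free energy (low modes after Grimme, 1 atm) takes the place of electronic energy at B3LYP-D3(BJ)/def2-SVP in the gas phase. The standard state is the last choice among the kinds of energy. With it changed, the harmonic treatment has a barrier that comes to 28.2 kcal/mol in free energy (harmonic, 1 M) above the reactant at its lowest located minimum at ωB97M-V/def2-TZVP//B3LYP-D3(BJ)/def2-SVP in the gas phase, and the treatment after Grimme has a barrier that comes to 27.5 kcal/mol in free energy (low modes after Grimme, 1 M) above the reactant at its lowest located minimum at ωB97M-V/def2-TZVP//B3LYP-D3(BJ)/def2-SVP in the gas phase.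

From where is the count made? All the values so far start from the reactant at its lowest located minimum. The minimum at the reactant end of the path is a starting point of its own, and from it the computed path has a barrier that comes to 29.2 kcal/mol in electronic energy above the minimum at the reactant end of the path at ωB97M-V/def2-TZVP//B3LYP-D3(BJ)/def2-SVP in the gas phase.

Last comes the end of the path. The step shows a reaction energy that comes to 0.9 kcal/mol in electronic energy between the minima at the two ends of the path at B3LYP-D3(BJ)/def2-SVP in the gas phase. The path ends with a reaction energy that comes to -4.7 kcal/mol in electronic energy between the minima at the two ends of the path at ωB97M-V/def2-TZVP//B3LYP-D3(BJ)/def2-SVP in the gas phase.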